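Start from the structures as drawn: `CC(=O)/[CH:9]=[N+:6](/C)[O-:4].C1CC([CH:2]=[CH2:3])C1>>CC(=O)[C@@H:9]1[N:6](C)[O:4][CH2:3][C@H:2]1C1CCC1`. C9 bears an acetyl group and is doubly bonded to N6. N6 carries a positive formal charge, a methyl group and O4, which bears the negative charge. C2 bears a cyclobutyl group, and C3 is a methylene end joined to C2 by a double bond. The step drawn here, read from left to right, is a 1,3-dipolar cycloaddition of a nitrone to an alkene. C9-C2 forms, O4-C3 forms, C9-N6 drops to a single bond and C2-C3 drops to a single bond. The product `CC(=O)[C@H]1[C@H](C2CCC2)CON1C` holds a ring of five atoms.

What might the acetyl group on C9 do to the climb? The forecaster reasoned that the ketone would lower the frontier orbital energies of the dipole and make C9 more electrophilic. It expected this to help the reaction with an unactivated alkyl alkene. And what of the energy of the whole step? The forecaster reasoned that two pi bonds traded for two sigma bonds should make the step clearly downhill. It expected the lost conjugation of the ketone and the new oxygen-carbon bond to temper this, mistaking that bond for the ring's weak one, which is the nitrogen-oxygen bond.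

How high, then, is the saddle point? A number needs its terms: the level is ωB97M-V/def2-TZVP//B3LYP-D3(BJ)/def2-SVP in the gas phase, the energies are given in electronic energy and a barrier is counted from the separated molecules, unless something else is named. The calculation finds a 13.1 kcal/mol barrier in electronic energy above the separated molecules at ωB97M-V/def2-TZVP//B3LYP-D3(BJ)/def2-SVP in the gas phase. As to this climb, the blind forecast of 15.0 kcal/mol for the barrier in electronic energy above the separated molecules at ωB97M-V/def2-TZVP//B3LYP-D3(BJ)/def2-SVP in the gas phase proved 1.9 kcal/mol too high, which counts as a hit.

A sceptic asks next where the count starts. The partners also form a complex, a second starting point, and from it the saddle point stands at an 18.5 kcal/mol barrier in electronic energy above the complex of the two partners at ωB97M-V/def2-TZVP//B3LYP-D3(BJ)/def2-SVP in the gas phase. Counted from the complex of the two partners the barrier in electronic energy at B3LYP-D3(BJ)/def2-SVP in the gas phase is 7.6 kcal/mol higher than counted from the separated molecules. One caution: in a basis of this size each partner borrows the other's basis functions once the two are close, which lowers the complex and the transition state by a few kcal/mol against the separated molecules (basis-set superposition).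

Does the height depend on the level of theory, with the structures held fixed? One set of structures, the saddle point and the minima on both sides as optimised at B3LYP-D3(BJ)/def2-SVP, gives a barrier in electronic energy above the separated molecules in the gas phase of 8.7 kcal/mol at B3LYP-D3(BJ)/def2-SVP, 11.8 kcal/mol at M06-2X/6-311+G(d,p), 9.5 kcal/mol at M06-2X/6-31G(d), 7.4 kcal/mol at PBE0-D3(BJ)/def2-SVP and 13.1 kcal/mol at ωB97M-V/def2-TZVP. How far does each of the others move from the level of the geometry? In one case, with B3LYP-D3(BJ)/def2-SVP as the reference, M06-2X/6-311+G(d,p)//B3LYP-D3(BJ)/def2-SVP gives a barrier, counted from the separated molecules, that is 3.1 kcal/mol higher, in electronic energy in the gas phase. In another, with B3LYP-D3(BJ)/def2-SVP as the reference, M06-2X/6-31G(d)//B3LYP-D3(BJ)/def2-SVP moves the barrier, counted from the separated molecules, by no more than 0.8 kcal/mol, in electronic energy in the gas phase: the two values count as about the same. And in a third, with B3LYP-D3(BJ)/def2-SVP as the reference, PBE0-D3(BJ)/def2-SVP//B3LYP-D3(BJ)/def2-SVP gives a barrier, counted from the separated molecules, that is 1.3 kcal/mol lower, in electronic energy in the gas phase.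

What remains to ask about is the surrounding medium. At B3LYP-D3(BJ)/def2-SVP, in electronic energy, a conductor-like polarizable continuum model of toluene in place of the gas phase raises the barrier, counted from the separated molecules, by 1.3 kcal/mol, and at B3LYP-D3(BJ)/def2-SVP, in electronic energy, the SMD (solvation model based on density) continuum model of toluene in place of the gas phase raises the barrier, counted from the separated molecules, by 2.3 kcal/mol. At B3LYP-D3(BJ)/def2-SVP, in electronic energy, a conductor-like polarizable continuum model of acetonitrile in place of the gas phase raises the barrier, counted from the separated molecules, by 2.3 kcal/mol, and at B3LYP-D3(BJ)/def2-SVP, in electronic energy, the SMD (solvation model based on density) continuum model of acetonitrile in place of the gas phase raises the barrier, counted from the separated molecules, by 2.7 kcal/mol.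

Where does the step lead? The path ends with a -27.6 kcal/mol reaction energy in electronic energy between the minima at the two ends of the path at ωB97M-V/def2-TZVP//B3LYP-D3(BJ)/def2-SVP in the gas phase. It also shows a -19.9 kcal/mol reaction energy in electronic energy between the minima at the two ends of the path at B3LYP-D3(BJ)/def2-SVP in the gas phase. The calculation gives a -33.1 kcal/mol reaction energy in electronic energy between the separate, relaxed molecules of the two sides at ωB97M-V/def2-TZVP//B3LYP-D3(BJ)/def2-SVP in the gas phase. The blind forecast of -30.0 kcal/mol for the reaction energy in electronic energy between the separate, relaxed molecules of the two sides at ωB97M-V/def2-TZVP//B3LYP-D3(BJ)/def2-SVP in the gas phase proved 3.1 kcal/mol too high.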